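`C[S@@:3]([CH2:6][C:2](c1ccccc1F)=[CH2:7])=[O:9]`

Notes for later, to keep my barriers apart. The ring to watch has five atoms at the transition state, S3, C6, C2, C7 and O9, in the step `C[S@@:3]([CH2:6][C:2](c1ccccc1F)=[CH2:7])=[O:9]>>C[S:3][O:9][CH2:7][C:2](c1ccccc1F)=[CH2:6]`. Left side first: S3 carries a methyl group, a double bond to O9 and the methylene C6. C6 is joined to C2, and C2 holds the ortho-fluorophenyl group and a double bond to the methylene end C7. On the right side, O9 links S3 to C7, and C2 has its double bond to C6. Sulfur carries the methyl group and O9. The three-carbon unit C6-C2-C7 changes its point of attachment. C7-O9 forms and C6-S3 breaks. C2-C6 rises to a double bond, C7-C2 drops to a single bond, and S3-O9 drops to a single bond. The methyl group and the fluorophenyl group come through as drawn.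

As drawn, from left to right, this step is a [2,3]-sigmatropic rearrangement of an allylic sulfoxide or selenoxide (the Mislow-Evans type).

How high is the saddle point on the way from the left drawing to the right one? Does that height stay one number when the kind of energy changes? And where does the path end, relative to where it began? One saddle point can carry several correct barrier values. I write the kind of energy beside each of them.

Here the level is ωB97M-V/def2-TZVP//B3LYP-D3(BJ)/def2-SVP in the gas phase, energies are told in electronic energy and a barrier is measured from the reactant at its lowest located minimum, save where something else is named. Starting from the bare electronic energy, the calculation gives a 25.3 kcal/mol barrier in electronic energy above the reactant at its lowest located minimum at ωB97M-V/def2-TZVP//B3LYP-D3(BJ)/def2-SVP in the gas phase. Zero-point energy comes next, with a 24.6 kcal/mol barrier in electronic energy with zero-point energy above the reactant at its lowest located minimum at ωB97M-V/def2-TZVP//B3LYP-D3(BJ)/def2-SVP in the gas phase. Then enthalpy, with a 24.2 kcal/mol barrier in enthalpy above the reactant at its lowest located minimum at ωB97M-V/def2-TZVP//B3LYP-D3(BJ)/def2-SVP in the gas phase.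

The free energy of activation is the difference in Gibbs free energy between the saddle point and the reactant, the quantity that enters a rate through transition state theory. The harmonic treatment yields a 25.5 kcal/mol barrier in free energy (harmonic, 1 atm) above the reactant at its lowest located minimum at ωB97M-V/def2-TZVP//B3LYP-D3(BJ)/def2-SVP in the gas phase. Treating the low modes after Grimme gives a 25.0 kcal/mol barrier in free energy (low modes after Grimme, 1 atm) above the reactant at its lowest located minimum at ωB97M-V/def2-TZVP//B3LYP-D3(BJ)/def2-SVP in the gas phase. Changing the standard state of the harmonic treatment brings a 25.5 kcal/mol barrier in free energy (harmonic, 1 M) above the reactant at its lowest located minimum at ωB97M-V/def2-TZVP//B3LYP-D3(BJ)/def2-SVP in the gas phase. The same change with the low modes after Grimme brings a 25.0 kcal/mol barrier in free energy (low modes after Grimme, 1 M) above the reactant at its lowest located minimum at ωB97M-V/def2-TZVP//B3LYP-D3(BJ)/def2-SVP in the gas phase.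

The step ends with a reaction energy that comes to 1.3 kcal/mol in electronic energy between the minima at the two ends of the path at ωB97M-V/def2-TZVP//B3LYP-D3(BJ)/def2-SVP in the gas phase. The same path shows a reaction energy that comes to -10.0 kcal/mol in electronic energy between the minima at the two ends of the path at B3LYP-D3(BJ)/def2-SVP in the gas phase.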